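Start with the groups on and next to the reacting atoms in `C/[N+:6]([CH2-:9])=[CH:7]/[C:2](C)=[O:4].C[C:8]#[C:1]Br>>C[N:6]1[CH2:9][C:1](Br)=[C:8](C)[C@H:7]1[C:2](C)=[O:4]`. As drawn, from left to right, this step is a 1,3-dipolar cycloaddition of an azomethine ylide to an alkyne. In the ylide, N6 carries a formal positive charge and a methyl group. C9 is a methylene end with a formal negative charge. C7 has one hydrogen, a double bond to N6 and a ketone group: C2, with O4 and a methyl group of its own. The alkyne has two different ends: C1 carries bromine and C8 carries a methyl group. Two bonds form. C7-C8 joins the methyl-bearing alkyne carbon to the ketone-bearing carbon of the ylide, and C9-C1 joins the methylene end to the bromine-bearing carbon. The triple bond C8-C1 becomes a double bond. The double bond between nitrogen and C7 is a single bond in the product, and the formal charges are gone. The product has a five-membered ring made of N6, C9, C1, C8 and C7. In that ring C7 is a stereocentre, drawn as one configuration. A solvent model enters by single points alone, on the geometries optimised in the gas phase; one level serves throughout, B3LYP-D3(BJ)/def2-SVP, and the energies are electronic; as its zero a barrier has the separated molecules. From the gas phase to a conductor-like polarizable continuum model of toluene this step's barrier goes from 3.0 kcal/mol to 4.1 kcal/mol, and the shift is +1.1 kcal/mol. Taking the 142 counted steps of the class together, eight of ten shifts lie from +1.0 kcal/mol to +1.7 kcal/mol, around a median of +1.4 kcal/mol; this step is one of the counted; it lies within that span. Where a further step of this class comes in, to get the barrier in the conductor-like model of toluene, add 1.4 kcal/mol to the one in the gas phase, the margin being 0.4 kcal/mol, the farthest that the span runs from its median; no error of a continuum model is in that margin, only the spread of the shift. Worked through for this step, 3.0 kcal/mol plus 1.4 kcal/mol equals 4.4 kcal/mol; in the conductor-like model of toluene the calculation finds 4.1 kcal/mol; the gap, 0.3 kcal/mol, lies inside the margin; had nothing been added, 1.1 kcal/mol would lie between the two.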